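Look at this reaction with me, class: `Fc1ccccc1[C:3]([CH:9]=[C:4]=[O:5])=[O:10].C1C[C:7](=[O:8])C1>>Fc1ccccc1[C:3]1=[CH:9][C:4](=[O:5])[O:8][C:7]2(CCC2)[O:10]1`. The forecaster thought of C4 at once. It reasoned that the central ketene carbon C4 should be strongly electrophilic between the ketene oxygen and the aryl ketone.

Before we follow that thought, what can you take straight from the drawing, with no computer at hand? As drawn, from left to right, this step is a [4+2] cycloaddition of an alpha-oxoketene with a carbonyl compound to a 1,3-dioxin-4-one. Partner A is `[O:5]=[C:4]=[CH:9][C:3](=[O:10])c1ccccc1F`, which bears C3, C4, O5, C9 and O10, and partner B is `[O:8]=[C:7]1CCC1`, which bears C7 and O8. Two bonds form, O10-C7 and C4-O8. Meanwhile C3-C9 rises to a double bond, and O10-C3, C9-C4 and C7-O8 each drop to a single bond. Count the atoms in the product for yourselves: the new ring is six-membered, and it shares one carbon with the four-membered ring of partner B. The fluorophenyl ring stays on C3 throughout.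

So what would somebody expect who has only these drawings? The forecaster reasoned that a lone pair on O8 would donate into the empty in-plane orbital at C4. It expected this to be the main interaction at the transition state. And O10-C7? The forecaster judged that bond to be the weaker component, and it expected the bond to lag far behind. The forecaster pictured C4-O8 as largely formed at the transition state and O10-C7 as barely begun. It guessed a length for each bond on that picture.

What about the height of the barrier? Two features should help, in the forecaster's view. The fluorophenyl group on C3 should conjugate with the acyl carbonyl and, the forecaster mistakenly thought, spread the negative charge building on O10, but that enolate-like charge is shared with C9 and cannot delocalise into a group on C3. The four-membered ring should let C7 go readily from planar to tetrahedral, and that should make partner B better than an ordinary dialkyl ketone. Then the forecaster guessed a figure for the barrier.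

Where on the path should the transition state sit? The forecaster expected a strongly exothermic step, and it concluded that C4-O8 largely formed beside O10-C7 barely begun would mean a central position.

Now leave the drawings and open the calculation, one question at a time. What kind of path is it? The path has a single stage. And how high does it climb? Unless something else is named, an energy here is an electronic energy at ωB97M-V/def2-TZVP on geometries from B3LYP-D3(BJ)/def2-SVP in the gas phase, and a barrier is counted from the separated molecules. For the step as a whole, you have a reaction energy of -28.7 kcal/mol in electronic energy between the separate, relaxed molecules of the two sides at ωB97M-V/def2-TZVP//B3LYP-D3(BJ)/def2-SVP in the gas phase. In the calculation, on the geometries optimised at B3LYP-D3(BJ)/def2-SVP, the saddle point's and those of the minima on both sides, the barrier in electronic energy above the separated molecules in the gas phase comes to 3.1 kcal/mol at B3LYP-D3(BJ)/def2-TZVP, 4.9 kcal/mol at M06-2X/def2-TZVP and 3.8 kcal/mol at ωB97M-V/def2-TZVP. The blind forecast of 15.0 kcal/mol for the barrier in electronic energy above the separated molecules at ωB97M-V/def2-TZVP//B3LYP-D3(BJ)/def2-SVP in the gas phase was 11.2 kcal/mol too high.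

Next, take your rulers to the saddle point. In the optimised structure you find C4-O8 measuring 1.91 Å at the transition state, and the path closes with C4-O8 measuring 1.38 Å at the product end of the path. The blind forecast of 1.90 Å for C4-O8 at the transition state was 0.01 Å too short, which counts as a hit. What about the other new bond? The same structure has O10-C7 measuring 2.22 Å, and the path closes with O10-C7 measuring 1.42 Å at the product end of the path. The blind forecast of 2.40 Å for O10-C7 at the transition state was 0.18 Å too long.

Now turn from distances to electrons. By bond order is meant the Wiberg bond order in the IAO basis, by charge the IAO charge, at B3LYP-D3(BJ)/def2-SVP. Which way does charge flow between the partners? Partner A has taken up 0.15 e of charge at the transition state, and partner B has given up 0.15 e of charge at the transition state. What do the bonds of the old skeleton look like at that point? The saddle point carries a C3-C9 bond order of 1.23 at the transition state, an O10-C3 bond order of 1.57 and a C9-C4 bond order of 1.42. Beside these stand a C7-O8 bond order of 1.65 and an O5-C4 bond order of 2.00.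

Final question, class: how far along are the two new bonds? C4-O8 has covered 33% of the way to its product bond order, and O10-C7 has covered 15% of the way to its product bond order. On average the two forming bonds stand at 24% of their change in bond order, and the structure has a synchronicity of 0.64 at the transition state. The blind forecast that the transition state would be central does not hold: the transition state is early.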